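The opening thought on seeing `CC(C)(C)[C:1]1=[C:7](C(F)F)[C:10](=[O:8])[C:6](=[O:3])[O:4]1>>CC(C)(C)[C:1]([C:7](C(F)F)=[C:10]=[O:8])=[O:4].[C-:6]#[O+:3]` is of a five-membered ring giving up C6 and its oxygen O3. The step drawn here, read from left to right, is a loss of carbon monoxide from a furan-2,3-dione to an alpha-oxoketene.

Which bonds must go? Both ring bonds to C6 break: O4-C6 on one side, C6-C10 on the other. C6 leaves with O3 as carbon monoxide, their double bond becoming triple. The remaining ring atoms open into a chain: C1 keeps O4, now as a ketone oxygen, and C1-C7 drops to a single bond, while C7, C10 and O8 make up the ketene, with C7-C10 now double. The tert-butyl group stays on C1 and the difluoromethyl group stays on C7.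

How stretched would these two bonds be at the top of the path? The forecaster reasoned that C6-C10 should stretch readily because a single bond between two carbonyl carbons would be long and weak. The forecaster expected O4-C6 to end up a little longer, because the strengthening carbon-oxygen bond in the leaving monoxide should drive its cleavage. Both bonds were expected to be extended at the transition state.

What would the climb cost, and where on the path would the saddle point lie? The forecaster thought that the tert-butyl group on C1 would stabilise the developing ketone. The forecaster argued that the difluoromethyl group on C7 should raise the barrier a little. The forecaster assumed that the electronic energy change would be unfavourable. The forecaster guessed a figure for the barrier, and it concluded that the transition state would be central.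

How high is the step in the calculation? Unless something else is named, an energy here is an electronic energy with zero-point energy at ωB97M-V/def2-TZVP on geometries from B3LYP-D3(BJ)/def2-SVP in the gas phase, and a barrier is counted from the reactant at its lowest located minimum. On the geometries optimised at B3LYP-D3(BJ)/def2-SVP, the saddle point's and those of the minima on both sides, the barrier in electronic energy with zero-point energy above the reactant at its lowest located minimum in the gas phase comes to 31.6 kcal/mol at B3LYP-D3(BJ)/def2-SVP, 31.0 kcal/mol at M06-2X/def2-TZVP, 36.4 kcal/mol at PBE0-D3(BJ)/def2-TZVP, 36.6 kcal/mol at ωB97X-D/def2-SVP and 30.2 kcal/mol at ωB97M-V/def2-TZVP. The blind forecast of 31.0 kcal/mol for the barrier in electronic energy with zero-point energy above the reactant at its lowest located minimum at ωB97M-V/def2-TZVP//B3LYP-D3(BJ)/def2-SVP in the gas phase lies 0.8 kcal/mol over the calculated value and counts as a hit.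

What does a continuum around the molecule add to the climb? Going from the gas phase to a conductor-like polarizable continuum model of toluene at B3LYP-D3(BJ)/def2-SVP, in electronic energy, raises the barrier, counted from the reactant at its lowest located minimum, by 1.6 kcal/mol. For the second solvent, going from the gas phase to a conductor-like polarizable continuum model of acetonitrile at B3LYP-D3(BJ)/def2-SVP, in electronic energy, raises the barrier, counted from the reactant at its lowest located minimum, by 2.9 kcal/mol.

How far apart do the atoms stand at the saddle point? The ring bond to oxygen begins with O4-C6 measuring 1.39 Å at the reactant end of the path. In the optimised saddle point the calculation has O4-C6 measuring 2.16 Å at the transition state. The forecast of 2.05 Å for O4-C6 is 0.11 Å shorter than the calculated value and counts as a hit.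

The bond between the two carbonyl carbons comes next. The path opens with C6-C10 measuring 1.55 Å at the reactant end of the path. The saddle point has C6-C10 measuring 2.19 Å at the transition state. The forecast of 1.95 Å for C6-C10 is 0.24 Å shorter than the calculated value.

Which motion carries the molecule over the top? The saddle point has a single imaginary frequency of 194i cm-1. Of the stretching of the two breaking bonds in the imaginary mode, O4-C6 makes up 35%. On the same count, of the stretching of the two breaking bonds in the imaginary mode, C6-C10 makes up 65%.

The bonding itself is the next question. The bond orders are of Wiberg's kind, in the IAO basis and the charges are IAO charges, at B3LYP-D3(BJ)/def2-SVP. The two ring bonds to the leaving carbon appear as O4-C6 with a bond order of 0.18 at the transition state and C6-C10 with a bond order of 0.28. The leaving fragment has C6-O3 with a bond order of 2.43. Among the atoms that stay, the saddle point shows O4-C1 with a bond order of 1.69, C7-C1 with a bond order of 1.10 and C10-C7 with a bond order of 1.46. The ketene end has C10-O8 with a bond order of 1.99.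

Where does the charge sit? The leaving carbon has 0.47 e on C6 at the reactant end of the path, then 0.24 e on C6 at the transition state. The ring oxygen has -0.31 e on O4 at the reactant end of the path, then -0.40 e on O4 at the transition state. The carbon that becomes part of the ketene has 0.30 e on C10 at the reactant end of the path, then 0.44 e on C10 at the transition state.

What remains is the course of the path and the place of the saddle point on it. The path runs in one stage, and along the path O4-C6 changes before C6-C10. O4-C6 stands at 82% of its change in bond order at the transition state, and C6-C10 stands at 69% of its change in bond order. The two breaking bonds have made 75% of their change in bond order on average. The blind forecast that the transition state would be central does not hold: this is a late transition state.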